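Let us start from what is drawn. The alkene `C/[CH:9]=[CH:6]/CO` carries a methyl group on C9 and a hydroxymethyl group on C6, and in the peracid `Clc1ccc([C:4](=[O:8])[O:7][OH:10])cc1` the atom O10 stands between O7 and H10. Written out, we have `C/[CH:9]=[CH:6]/CO.Clc1ccc([C:4](=[O:8])[O:7][OH:10])cc1>>C[C@@H:9]1[C@@H:6](CO)[O:10]1.Clc1ccc([C:4]([OH:8])=[O:7])cc1`. C9-O10 and C6-O10 form, O10-H10 breaks and H10-O8 forms, and O10-O7 breaks. The second member starts from `C/[CH:9]=[CH:6]/C`, with a methyl group on C6 in place of the hydroxymethyl group, and the peracid is common to both. The change sits right next to a reacting atom: the group hangs on C6, and C6 takes a new bond to O10.

What might the hydroxyl do to this step? The forecaster reasoned that the oxygen of the hydroxymethyl group would drain a little density from the alkene and nudge the barrier up. It reasoned that the hydroxyl could turn toward the incoming peracid and reach one of its oxygens during the transfer. It expected this contact to outweigh the inductive penalty. It judged the contact out of reach for the methyl member. The forecaster concluded that the hydroxymethyl member would have the lower barrier by a clear margin.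

Now the two barriers. Unless something else is named, barriers are counted from the separated molecules and given in electronic energy, in the gas phase, at ωB97M-V/def2-TZVP//B3LYP-D3(BJ)/def2-SVP. The blind forecast that the hydroxymethyl member would have the lower barrier holds: the barrier in electronic energy above the separated molecules at ωB97M-V/def2-TZVP//B3LYP-D3(BJ)/def2-SVP in the gas phase for the methyl member, 19.5 kcal/mol, is higher than that for the hydroxymethyl member, 17.7 kcal/mol. The blind forecast of 2.5 kcal/mol for the gap by which the hydroxymethyl member would lie below the other, both barriers taken in electronic energy above the separated molecules at ωB97M-V/def2-TZVP//B3LYP-D3(BJ)/def2-SVP in the gas phase, came out 0.7 kcal/mol too large, which counts as a hit. In the calculation, the barrier in electronic energy above the separated molecules at ωB97M-V/def2-TZVP//B3LYP-D3(BJ)/def2-SVP in the gas phase of the hydroxymethyl member lies 1.8 kcal/mol below that of the methyl member.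

Let us look at the two transition states. Bond orders are Wiberg bond orders in the IAO basis, at B3LYP-D3(BJ)/def2-SVP. The transition state is early in both members. The group stands on C6, and the bonds to ask about are the two that reach O10 from the alkene. On the board we write their distances: C6-O10 at the transition state of the hydroxymethyl member, 2.16 Å, is longer than C9-O10, 2.10 Å, and C6-O10 at the transition state of the methyl member, 2.13 Å, is longer than C9-O10, 2.09 Å. Then we ask how far these two have come. C9-O10 and C6-O10 are about equally far along at the transition state of the hydroxymethyl member, and at the transition state of the methyl member, C9-O10 and C6-O10 are about equally far along.

The moving hydrogen comes next. O10-H10 at the transition state of the hydroxymethyl member, 1.01 Å, is shorter than H10-O8, 1.61 Å, and H10-O8 at the transition state of the methyl member, 1.64 Å, is longer than O10-H10, 1.01 Å. We set it against the carbon-oxygen bonds: at the transition state of the hydroxymethyl member, H10-O8 is less advanced than C9-O10, and at the transition state of the hydroxymethyl member, C9-O10 is further along than O10-H10. The methyl member goes on the board beside it: C9-O10 is further along than H10-O8 at the transition state of the methyl member, and C9-O10 is further along than O10-H10 at the transition state of the methyl member.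

There remains O10-O7, the bond that breaks at the peracid. At the transition state of the hydroxymethyl member, O10-O7 is further along than H10-O8, and at the transition state of the hydroxymethyl member, O10-H10 is less advanced than O10-O7. At the transition state of the methyl member, O10-O7 is further along than H10-O8, and O10-O7 is further along than O10-H10 at the transition state of the methyl member.

Now we put member beside member, bond by bond. The two members are about the same in the C9-O10 distance, the C6-O10 distance, the H10-O8 distance, the O10-H10 distance, the O10-O7 distance, the share of its change in bond order that C9-O10 has made, the share of its change in bond order that C6-O10 has made, the share of its change in bond order that H10-O8 has made, the share of its change in bond order that O10-H10 has made and the share of its change in bond order that O10-O7 has made, all at the transition state.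

Where does the step end? The reaction energy in electronic energy between the separate, relaxed molecules of the two sides at ωB97M-V/def2-TZVP//B3LYP-D3(BJ)/def2-SVP in the gas phase for the methyl member, -53.2 kcal/mol, is higher than that for the hydroxymethyl member, -55.0 kcal/mol.

We finish by going back to the level that supplied the geometries. The barrier in electronic energy above the separated molecules at B3LYP-D3(BJ)/def2-SVP in the gas phase for the hydroxymethyl member, 5.7 kcal/mol, is lower than that for the methyl member, 9.1 kcal/mol.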